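Bonds to make and break in `C[N:9]([C:3](C1CC1)=[O:6])[SiH:2](C)C>>C/[N:9]=[C:3](\C1CC1)[O:6][SiH:2](C)C`: Si2-O6 forms and Si2-N9 breaks. The step drawn here, read from left to right, is a 1,3-shift of a silyl group from nitrogen to oxygen.

The left side is an amide. C3 is the carbonyl carbon, double-bonded to O6 and single-bonded to N9, and its third substituent is a cyclopropyl ring, attached through one ring carbon. N9 has three partners: C3, a methyl group and Si2, which makes it a fully substituted amide nitrogen with no hydrogen on it. Si2 belongs to a dimethylsilyl group, with two methyl groups and one hydrogen on the silicon beside its bond to N9.

The right side is a silyl imidate, an isomer of the amide, and neither side carries a formal charge. N9-C3 rises to a double bond and C3-O6 drops to a single bond. O6 now has two partners, C3 and Si2, and N9 has two, C3 and its methyl group. The new double bond is drawn with a defined geometry: the methyl group on N9 lies on the side of the cyclopropyl ring, across from O6.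

Reaction energies are differences between the reactant and the product, each at its lowest located minimum; the comparison is of electronic energies in the gas phase; both levels are run on one set of geometries, from B3LYP-D3(BJ)/def2-SVP. This step's reaction energy is 4.5 kcal/mol at B3LYP-D3(BJ)/def2-SVP and 3.5 kcal/mol at ωB97M-V/def2-TZVP, a shift of -1.0 kcal/mol. Over 198 counted steps of this class, the same change of level shifts the reaction energy by -1.7 kcal/mol in the median, by -2.9 kcal/mol to -1.3 kcal/mol in eight of ten; this step is among those counted and lies over that span. For a further step of this class, the estimate of the reaction energy at ωB97M-V/def2-TZVP is the value at B3LYP-D3(BJ)/def2-SVP less 1.7 kcal/mol, allowing 1.2 kcal/mol, as far as that span reaches from the median; that margin is on the change of level alone. Applied to this step, the rule turns 4.5 kcal/mol into 2.8 kcal/mol (less 1.7 kcal/mol), where ωB97M-V/def2-TZVP gives 3.5 kcal/mol; the difference, 0.7 kcal/mol, is inside the margin; a step beyond the span's end nearer the median can still lie inside the margin, which is the span's longer side.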